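In the drawn reaction `C[S@:7](=[O:1])[C:6](C)(C)[CH3:2]>>C[S:7][OH:1].C[C:6](C)=[CH2:2]`, the sulfur S7 carries a methyl group, the oxygen O1 and a tert-butyl group, and C6 is the tert-butyl carbon bonded to S7. The step drawn here, read from left to right, is a sulfoxide syn elimination. C6 bears two methyl groups beside the methyl carbon C2, and C2 is the carbon that carries H2. The starting molecule `C[S@:7](=[O:1])[C:6](C)(C)[CH3:2]` is methyl tert-butyl sulfoxide, drawn with a defined configuration at S7. On the product side stand two separate molecules: methanesulfenic acid `C[S:7][OH:1]` and isobutene `[CH2:2]=[C:6](C)C`. H2 passes from C2 to O1: H2-O1 forms and H2-C2 breaks. C6-S7 breaks as well, and C2-C6 rises to a double bond. The sulfur-oxygen bond is drawn double in the sulfoxide and single in the acid, where the oxygen is a hydroxyl oxygen on sulfur.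

The energies are electronic, in the gas phase; both levels are run on one set of geometries, from B3LYP-D3(BJ)/def2-SVP; a reaction energy is the difference between the separate, relaxed molecules of the two sides. This step's reaction energy reads 4.3 kcal/mol at B3LYP/def2-SVP and 12.3 kcal/mol at B3LYP-D3(BJ)/def2-SVP; that is a shift of +8.0 kcal/mol. Among the 87 steps counted for this class, the same change of level shifts the reaction energy by +7.5 kcal/mol in the median, by +6.2 kcal/mol to +11.4 kcal/mol in eight of ten; among those counted, this step lies inside that span. For a further step in this class, the reaction energy at B3LYP-D3(BJ)/def2-SVP is estimated as the one at B3LYP/def2-SVP plus 7.5 kcal/mol, usually to within 3.9 kcal/mol, as far as that span reaches from the median; such a margin covers the move from one level to the other and says nothing of the error left at the second. For this step the rule yields 4.3 kcal/mol plus 7.5 kcal/mol, that is 11.8 kcal/mol; the value computed at B3LYP-D3(BJ)/def2-SVP is 12.3 kcal/mol, a gap of 0.5 kcal/mol, inside the margin.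

How often such an estimate holds was counted on some computed cases of the class; for further cases it may hold less often.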